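`C[CH:9]=[N+:1]=[N-:6].COC(=O)[C:8]#[C:3]C(F)(F)F`

Bonds to make: C9-C3 forms and N6-C8 forms. Nothing breaks outright as drawn. The C3-C8 triple bond drops to a double bond, and C9-N1 drops to a single bond. The whole thing is `C[CH:9]=[N+:1]=[N-:6].COC(=O)[C:8]#[C:3]C(F)(F)F>>COC(=O)[C:8]1=[C:3](C(F)(F)F)[C@H:9](C)[N:1]=[N:6]1`. To fix names, partner A is `C[CH:9]=[N+:1]=[N-:6]`, which bears N1, N6 and C9, and partner B is `COC(=O)[C:8]#[C:3]C(F)(F)F`, which bears C3 and C8. The product is a ring of five atoms.

What sits on the reacting atoms? C9 carries a methyl group and a hydrogen. N6 is the terminal nitrogen with the formal negative charge, and N1 in the middle has the formal positive charge. On the alkyne, C3 bears the trifluoromethyl group and C8 bears the methyl ester group. The two ends of each partner are different, and that leaves open questions. Do the two new bonds close at the same pace? Where between reactants and product does the saddle point lie? Which partner hands over electrons?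

Geometry at the saddle point comes next. The reacting atoms form a ring of five atoms there, and the optimised structure has lengths of 2.22 Å for C9-C3 and 2.51 Å for N6-C8 at the transition state. For reference, the finished ring shows C9-C3 measuring 1.50 Å at the product end of the path and N6-C8 measuring 1.43 Å.

How far has each bond come in bond order? A note on definitions: the bond orders are of Wiberg's kind, in the IAO basis and the charges are IAO charges. By that count C9-C3 has made 28% of its change in bond order at the transition state, while N6-C8 has made 14% of its change in bond order. As for location, the transition state is early. On the sequence, along the path C9-C3 changes before N6-C8, and the path runs in one stage.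

Which way does charge flow? In the calculation partner A has given up 0.24 e of charge at the transition state.

What does it cost to bend each partner into shape? Convention for the energies: barriers are counted from the separated molecules; unless something else is named they are given in free energy (low modes after Grimme, 1 atm), in the gas phase, at B3LYP-D3(BJ)/def2-SVP. The diazo partner needs 10.3 kcal/mol of electronic energy to distort partner A into its transition-state shape at B3LYP-D3(BJ)/def2-SVP in the gas phase. The alkyne needs 9.2 kcal/mol of electronic energy to distort partner B into its transition-state shape at B3LYP-D3(BJ)/def2-SVP in the gas phase. Against these stands an electronic interaction energy of -20.4 kcal/mol between the two distorted partners at the transition state at B3LYP-D3(BJ)/def2-SVP in the gas phase.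

How high is the climb, then? The computed answer is a 14.4 kcal/mol barrier in free energy (low modes after Grimme, 1 atm) above the separated molecules at B3LYP-D3(BJ)/def2-SVP in the gas phase. Where does the step end? It ends with a reaction energy of -41.9 kcal/mol in free energy (low modes after Grimme, 1 atm) between the separate, relaxed molecules of the two sides at B3LYP-D3(BJ)/def2-SVP in the gas phase.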